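`CO[C:7](=O)[C@@:3]1(C)[CH:2]=[CH:1][CH:8]=[C:6]1CC#N`

C7-C6 is the bond to be made, and C7-C3 is the bond to be broken, in the labelled reaction `CO[C:7](=O)[C@@:3]1(C)[CH:2]=[CH:1][CH:8]=[C:6]1CC#N>>CO[C:7](=O)[C@@:6]1(CC#N)[C:3](C)=[CH:2][CH:1]=[CH:8]1`. The step drawn here, read from left to right, is a [1,5]-sigmatropic shift of an acyl group around a cyclopentadiene ring. The reactant has a five-membered carbon ring of C3, C2, C1, C8 and C6, with double bonds drawn between C2 and C1 and between C8 and C6. C3 is the ring carbon with four carbon neighbours: its ring neighbours C2 and C6, a methyl group, and C7. C7 is the carbonyl carbon of a methyl ester, bonded to a carbonyl oxygen and a methoxy oxygen. C2, C1 and C8 each bear one hydrogen. C6 bears a cyanomethyl group, a methylene carbon joined to a cyano group, and has no hydrogen. C3 and C6 are directly bonded in the ring, and a single bond joins them in both structures, so C7 exchanges one ring partner for the adjacent one. C7-C6 forms at the ring carbon bearing the cyanomethyl group, and C7-C3 breaks at the ring carbon bearing the methyl group. Four ring bonds change order in the same step: C3-C2 rises to a double bond, C8-C1 rises to a double bond, C6-C8 drops to a single bond, and C1-C2 drops to a single bond. The cyano group and the two ester oxygens have no bond that changes. The product is again a cyclopentadiene, in which C6 now bears both the ester group and the cyanomethyl group, and the methyl group stands on a doubly bonded C3. Each structure has one stereocentre: C3 in the reactant, C6 in the product. In this class one molecule passes through the saddle point; level, geometries and harmonic frequencies: B3LYP-D3(BJ)/def2-SVP, gas phase; both barriers count from the reactant at its lowest located minimum. Added here is the change in zero-point energy, the energy that a molecule's vibrations keep even at absolute zero. In electronic energy 31.1 kcal/mol, with zero-point energy 29.7 kcal/mol: this reaction's correction comes to -1.4 kcal/mol. 145 reactions counted for the class: a median correction of -1.0 kcal/mol, four in five between -1.5 kcal/mol and -0.8 kcal/mol. What to try on a further reaction of the class: take off 1.0 kcal/mol, allow a margin of 0.5 kcal/mol; at least four cases in five stayed inside that. Here: 30.1 kcal/mol with the median correction, 29.7 kcal/mol by the calculation: 0.4 kcal/mol apart, inside the margin.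

How often such an estimate holds was counted on some computed cases of the class; for further cases it may hold less often.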